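Start at the reactant end of the path, with the two molecules side by side on the board. You have a phenyl group on a chain of three atoms, and a furan ring on an alkyne. Here is the whole change as drawn, with the reacting atoms labelled: `c1ccc([C:8]#[N+:6][CH2-:5])cc1.c1coc([C:9]#[CH:2])c1>>c1ccc([C:8]2=[N:6][CH2:5][CH:2]=[C:9]2c2ccco2)cc1`.

As drawn, from left to right, this step is a 1,3-dipolar cycloaddition of a nitrile ylide to an alkyne.

In `c1ccc([C:8]#[N+:6][CH2-:5])cc1` the phenyl group sits on C8, C8 is triply bonded to N6, and N6 is joined to C5, a methylene end with two hydrogens. N6 carries the formal positive charge and C5 the formal negative one. In `c1coc([C:9]#[CH:2])c1` the furan ring sits on C9, and C9 is triply bonded to C2, the terminal carbon with one hydrogen.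

Now read the product, `c1ccc([C:8]2=[N:6][CH2:5][CH:2]=[C:9]2c2ccco2)cc1`. It holds a five-membered ring with one nitrogen, and the phenyl group and the furan ring stay on that ring as substituents. Two bonds form, C8-C9 and C5-C2. Each of them joins one end of the three-atom chain to one end of the alkyne. C9-C2, a triple bond in the alkyne, is drawn as a double bond in the product, and so is C8-N6, a triple bond in the nitrile ylide. C5 keeps its two hydrogens and C2 keeps its one.

For the walk along the path, the level is B3LYP-D3(BJ)/def2-SVP in the gas phase and the energies are given in electronic energy, unless something else is named; a barrier is counted from the complex of the two partners. For the bonds, by bond order is meant the Wiberg bond order in the IAO basis.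

Take the atom pairs C8 and C9, and C5 and C2, on the climb: at 24% of the stretch of the path in which the bonds change the electronic energy at B3LYP-D3(BJ)/def2-SVP in the gas phase is 9.8 kcal/mol above the complex of the two partners, with C8-C9 at 2.54 Å (bond order 0.14), C5-C2 at 2.50 Å (0.19). Where does the transition state lie? The transition state lies at 28% of the stretch of the path in which the bonds change. How far have the bond changes come at that point? Judged by how far the bond changes have come at the transition state, 19% on average (under 40% early, over 60% late), the transition state is early; the per cent of the stretch says where it lies on the way, which is another measure. How high is the barrier? The calculation finds a 10.0 kcal/mol barrier in electronic energy above the complex of the two partners at B3LYP-D3(BJ)/def2-SVP in the gas phase. Beside it stands an 11.1 kcal/mol barrier in electronic energy above the complex of the two partners at ωB97M-V/def2-TZVP//B3LYP-D3(BJ)/def2-SVP in the gas phase.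

The path runs in one stage.

Now look at C8-C9 and C5-C2 again: at 74% of the stretch of the path in which the bonds change the electronic energy at B3LYP-D3(BJ)/def2-SVP in the gas phase is 32.0 kcal/mol below the complex of the two partners, with C8-C9 at 2.03 Å (bond order 0.71), C5-C2 at 1.74 Å (0.89). At 74% of that stretch the path is not yet at its end: the energy there lies 52.6 kcal/mol above the minimum at the product end of the path. Across the whole path the calculation gives a reaction energy in electronic energy between the minima at the two ends of the path at B3LYP-D3(BJ)/def2-SVP in the gas phase that comes to -84.6 kcal/mol.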